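`C[N@H+:1](CC#N)[BH3-:9].[CH2:4]=[O:2]`

Start with what sits around the reacting atoms. N1 carries a methyl group, a methylene bearing a cyano group, the hydrogen H1 and the boron B9; as drawn, N1 has a formal plus charge and B9 a formal minus. B9 carries three hydrogens, and H9 is one of them. The other partner is formaldehyde, with two hydrogens on C4 and the oxygen O2 double-bonded to it. The step as drawn is `C[N@H+:1](CC#N)[BH3-:9].[CH2:4]=[O:2]>>C[N:1](CC#N)[BH2:9].[CH3:4][OH:2]`. The step drawn here, read from left to right, is a transfer of two hydrogens from an amine borane to a carbonyl group. Two bonds form, H1-O2 and H9-C4, and two break, H1-N1 and B9-H9. C4-O2 drops to a single bond.

The forecaster pictured both hydrogens travelling in concert around a closed ring of atoms. The forecaster judged formaldehyde a strongly electrophilic aldehyde with an open carbon for the hydride. The forecaster reasoned that the distant cyano group would make H1 somewhat more acidic. The forecaster thought boron a hydride donor of moderate power. The forecaster concluded that the barrier would be that of a polar, well-organised transfer. The forecaster reasoned that trading the carbon-oxygen double bond for new bonds to hydrogen would run strongly downhill. The forecaster expected double-bond character in the boron-nitrogen link to offset part of the cost of losing the two old bonds to hydrogen. The forecaster concluded that the products should lie clearly below the separated reactants.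

Now the height of the climb. From here on, unless the sentence names something else, read every energy as electronic energy at ωB97M-V/def2-TZVP on geometries from B3LYP-D3(BJ)/def2-SVP in the gas phase and every barrier as measured from the separated molecules. The calculation gives a barrier that comes to 5.0 kcal/mol in electronic energy above the separated molecules at ωB97M-V/def2-TZVP//B3LYP-D3(BJ)/def2-SVP in the gas phase. The blind forecast of 19.0 kcal/mol for the barrier in electronic energy above the separated molecules at ωB97M-V/def2-TZVP//B3LYP-D3(BJ)/def2-SVP in the gas phase proved 14.0 kcal/mol too high.

Zero-point energy is the first correction, and it brings a barrier that comes to 5.1 kcal/mol in electronic energy with zero-point energy above the separated molecules at ωB97M-V/def2-TZVP//B3LYP-D3(BJ)/def2-SVP in the gas phase. Enthalpy comes next, with a barrier that comes to 4.1 kcal/mol in enthalpy above the separated molecules at ωB97M-V/def2-TZVP//B3LYP-D3(BJ)/def2-SVP in the gas phase. The free energy of activation is the free-energy difference between the saddle point and the starting state, the quantity that goes into a rate expression. The plain harmonic treatment yields a barrier that comes to 15.8 kcal/mol in free energy (harmonic, 1 atm) above the separated molecules at ωB97M-V/def2-TZVP//B3LYP-D3(BJ)/def2-SVP in the gas phase. A separate handling of the low modes leads to a barrier that comes to 16.2 kcal/mol in free energy (low modes after Grimme, 1 atm) above the separated molecules at ωB97M-V/def2-TZVP//B3LYP-D3(BJ)/def2-SVP in the gas phase. The standard state is the last switch, and the harmonic route then has a barrier that comes to 13.9 kcal/mol in free energy (harmonic, 1 M) above the separated molecules at ωB97M-V/def2-TZVP//B3LYP-D3(BJ)/def2-SVP in the gas phase. The low-mode route arrives at a barrier that comes to 14.3 kcal/mol in free energy (low modes after Grimme, 1 M) above the separated molecules at ωB97M-V/def2-TZVP//B3LYP-D3(BJ)/def2-SVP in the gas phase.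

So far the count has started from the separated molecules. The two partners can also sit together as a complex, and that complex is a starting point of its own. From that complex, the calculation reports a barrier that comes to 12.2 kcal/mol in electronic energy above the complex of the two partners at ωB97M-V/def2-TZVP//B3LYP-D3(BJ)/def2-SVP in the gas phase. The matching free-energy count yields a barrier that comes to 12.0 kcal/mol in free energy (low modes after Grimme, 1 M) above the complex of the two partners at ωB97M-V/def2-TZVP//B3LYP-D3(BJ)/def2-SVP in the gas phase. How far apart do the two zeros lie? Counted from the complex of the two partners the barrier in electronic energy at B3LYP-D3(BJ)/def2-SVP in the gas phase is 10.3 kcal/mol higher than counted from the separated molecules. The depth of the complex is no sharp number here: in a double-zeta basis close partners borrow each other's basis functions, and that lowers both the complex and the transition state by a few kcal/mol against the separated molecules.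

Last comes where the step leads. The path ends with a reaction energy of -23.8 kcal/mol in electronic energy between the minima at the two ends of the path at ωB97M-V/def2-TZVP//B3LYP-D3(BJ)/def2-SVP in the gas phase. The geometry calculation returns a reaction energy of -22.7 kcal/mol in electronic energy between the minima at the two ends of the path at B3LYP-D3(BJ)/def2-SVP in the gas phase. The two sides show a reaction energy of -26.5 kcal/mol in electronic energy between the separate, relaxed molecules of the two sides at ωB97M-V/def2-TZVP//B3LYP-D3(BJ)/def2-SVP in the gas phase. The blind forecast of -29.0 kcal/mol for the reaction energy in electronic energy between the separate, relaxed molecules of the two sides at ωB97M-V/def2-TZVP//B3LYP-D3(BJ)/def2-SVP in the gas phase proved 2.5 kcal/mol too low.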